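You asked: how high is the barrier for this step, and what does its transition state look like?

Let us read the drawing before anything else: `c1(c(/C=c2\[nH]c(=O)c([nH]c2=O)=C)c2cccc(c2[nH]1)CC=C(C)C)C(C)([CH:8]=[CH2:7])C.c1cc([C:9]#[N+:5][O-:4])ccc1F>>[C@H:8]1([CH2:7][C:9](c2ccc(F)cc2)=[N:5][O:4]1)C(C)(C)c1c(c2c(c(CC=C(C)C)ccc2)[nH]1)/C=c1\[nH]c(c(=C)[nH]c1=O)=O`. C7 is the terminal methylene carbon of the vinyl group of the substrate. C8 is its other alkene carbon, and it is bonded to a quaternary carbon that carries two methyl groups and the indole ring. In the fluorophenyl nitrile oxide, C9 carries the fluorophenyl ring, and O4 sits on N5.

The drawing shows a cycloaddition of a nitrile oxide to a terminal alkene.

Two bonds form, C7-C9 and C8-O4. C7-C8 turns into a single bond, and C9-N5 is drawn triple on the left and double on the right. The product carries a new five-membered ring.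

What might one foresee from this drawing? The forecaster saw the structures, the bonds that change, the method and what was asked, and no number. The forecaster reasoned that the quaternary carbon would insulate the alkene from the conjugated rings, so the substrate should offer little electronic help. The forecaster reasoned that the group on C8 would obstruct the approach of O4, and that this should raise the barrier slightly. It reasoned that the nitrile oxide could bind well to the large substrate, and that some of this binding would be lost at the vinyl group. It expected a barrier raised by that loss. It expected C7-C9 to be the shorter forming bond at the saddle point, since this bond would form at the terminal carbon. C8-O4 should be the longer one, because the neighbouring quaternary carbon should hold O4 off. The structures and energies stem from the neural network potential OrbMol v2. The potential was fitted to ωB97M-V with def2-TZVPD. A small network taught on like steps at the potential's target DFT level corrected both geometries and energies.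

Now to the transition state itself. The saddle point shows lengths of 2.15 Å for C7-C9 and 2.30 Å for C8-O4. The guess of 2.22 Å for C7-C9 ended up 0.07 Å too long. As for the carbon-oxygen bond, the forecast of 2.40 Å for C8-O4 lay 0.10 Å too long. For comparison, the product has C7-C9 of length 1.50 Å at the product end of the path and a C8-O4 distance of 1.45 Å at the end of the path.

Wiberg bond orders and charges were taken from GFN2-xTB. How far have the bonds changed at the saddle point? The two new links stand at a bond order of 0.28 for C7-C9 in the transition state and a bond order of 0.19 for C8-O4. Of the bonds that the partners bring, the saddle point has a bond order of 1.67 for C7-C8, a bond order of 2.08 for C9-N5 and a bond order of 1.34 for N5-O4. Which way has charge moved between the partners? The substrate has given up electron density at the saddle point, and the fluorophenyl nitrile oxide has taken up electron density at the transition state.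

That leaves your main question, the height.

Numbers mean gas-phase electronic energy, counted from the partners' complex.

The climb comes out as an activation barrier of 20.4 kcal/mol. The blind guess of 16.0 kcal/mol for the barrier proved 4.4 kcal/mol too low. And for the step as a whole, the calculation shows an energy change of -44.3 kcal/mol between the minima at either end. Only one starting arrangement and conformer of the partners was followed. Not drawn is a hydrogen bond at the start and at the saddle point, from a hydrogen on nitrogen of the substrate to O4.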